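Notes on this step, starting from the drawing: `C/[N:4]=[CH:5]/[CH:8]=[CH:2]\[O:6][C:3](=O)c1cccnc1>>C[N:4](/[CH:5]=[CH:8]\[CH:2]=[O:6])[C:3](=O)c1cccnc1`. Left side: C3 carries a carbonyl oxygen and a pyridine ring and sits on O6, so the acyl group is part of an ester. O6 is attached to C2, and C2 is double-bonded to C8. C8 links through a single bond to C5. C5 is double-bonded to N4, an imine nitrogen that bears a methyl group. Right side: the same acyl group sits on N4, which now has three carbon neighbours and belongs to an amide, and O6 is the oxygen of an aldehyde at C2. So N4-C3 forms and O6-C3 breaks. Along the chain, C5-C8 rises to a double bond and C2-O6 rises to a double bond, while N4-C5 drops to a single bond and C8-C2 drops to a single bond.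

The step drawn here, read from left to right, is a 1,5-shift of an acyl group from oxygen to nitrogen.

From these structures one would expect the right side to be the stabler one. The forecaster reasoned that an amide should be stabler than a comparable ester. The forecaster thought that O6 would also gain by ending up in a true aldehyde carbonyl. The forecaster judged that N4 would pay something for its lost imine double bond, and that this would temper the gain. One would still expect a downhill step. For the climb, the forecaster reasoned that a neutral nitrogen must attack an ester carbonyl while the leaving oxygen is still bound. That attack would have to build a tetrahedral-like carbon, and the forecaster judged that no charge separation would be relieved along the way.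

Now the energies: what follows is electronic energy at ωB97M-V/def2-TZVP on geometries from B3LYP-D3(BJ)/def2-SVP in the gas phase wherever nothing else is named, with each barrier counted from the reactant at its lowest located minimum. The calculation gives a 14.4 kcal/mol barrier in electronic energy above the reactant at its lowest located minimum at ωB97M-V/def2-TZVP//B3LYP-D3(BJ)/def2-SVP in the gas phase. The blind forecast of 27.0 kcal/mol for the barrier in electronic energy above the reactant at its lowest located minimum at ωB97M-V/def2-TZVP//B3LYP-D3(BJ)/def2-SVP in the gas phase was 12.6 kcal/mol too high.

The path has a starting point of its own too, the minimum at its reactant end. From that minimum the step shows a 9.9 kcal/mol barrier in electronic energy above the minimum at the reactant end of the path at ωB97M-V/def2-TZVP//B3LYP-D3(BJ)/def2-SVP in the gas phase.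

Level of theory next. Keeping the structures of the saddle point and of the minima on both sides as B3LYP-D3(BJ)/def2-SVP gave them, the barrier in electronic energy above the reactant at its lowest located minimum in the gas phase is 12.5 kcal/mol at B3LYP-D3(BJ)/def2-SVP, 12.5 kcal/mol at ωB97X-D/def2-SVP, 15.3 kcal/mol at ωB97X-D/def2-TZVP and 14.4 kcal/mol at ωB97M-V/def2-TZVP. Set against the level that made the geometries, going from B3LYP-D3(BJ)/def2-SVP to ωB97X-D/def2-SVP//B3LYP-D3(BJ)/def2-SVP, in electronic energy in the gas phase, moves the barrier, counted from the reactant at its lowest located minimum, by 0.0 kcal/mol, which counts as about the same. The second comparison runs the same way: going from B3LYP-D3(BJ)/def2-SVP to ωB97X-D/def2-TZVP//B3LYP-D3(BJ)/def2-SVP, in electronic energy in the gas phase, raises the barrier, counted from the reactant at its lowest located minimum, by 2.8 kcal/mol.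

Solvent comes last, with two continuum models for each of two solvents. One pair: going from the gas phase to a conductor-like polarizable continuum model of acetonitrile at B3LYP-D3(BJ)/def2-SVP, in electronic energy, lowers the barrier, counted from the reactant at its lowest located minimum, by 3.1 kcal/mol, and going from the gas phase to the SMD (solvation model based on density) continuum model of acetonitrile at B3LYP-D3(BJ)/def2-SVP, in electronic energy, lowers the barrier, counted from the reactant at its lowest located minimum, by 3.4 kcal/mol. The other pair: going from the gas phase to a conductor-like polarizable continuum model of toluene at B3LYP-D3(BJ)/def2-SVP, in electronic energy, lowers the barrier, counted from the reactant at its lowest located minimum, by 1.5 kcal/mol, and going from the gas phase to the SMD (solvation model based on density) continuum model of toluene at B3LYP-D3(BJ)/def2-SVP, in electronic energy, lowers the barrier, counted from the reactant at its lowest located minimum, by 2.0 kcal/mol.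

Where does the step lead? The step has a reaction energy of -4.0 kcal/mol in electronic energy between the minima at the two ends of the path at ωB97M-V/def2-TZVP//B3LYP-D3(BJ)/def2-SVP in the gas phase. The geometry's own level gives a reaction energy of -5.5 kcal/mol in electronic energy between the minima at the two ends of the path at B3LYP-D3(BJ)/def2-SVP in the gas phase. The calculation also records a reaction energy of -3.2 kcal/mol in electronic energy between the separate, relaxed molecules of the two sides at ωB97M-V/def2-TZVP//B3LYP-D3(BJ)/def2-SVP in the gas phase. The blind forecast of -15.0 kcal/mol for the reaction energy in electronic energy between the separate, relaxed molecules of the two sides at ωB97M-V/def2-TZVP//B3LYP-D3(BJ)/def2-SVP in the gas phase was 11.8 kcal/mol too low.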